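`CC(C)O[C:2](=[O:9])[CH2:3][Si:1](C)(C)C>>CC(C)O[C:2]([O:9][Si:1](C)(C)C)=[CH2:3]`

`C[Si:1](C)(C)[CH2:3][C:2](C1CC1)=[O:9]>>C[Si:1](C)(C)[O:9][C:2](C1CC1)=[CH2:3]`

Each of the two reactions drawn here, read from left to right, is a 1,3-shift of a silyl group from carbon to oxygen.

What stays the same in both reactions is the chain of four reacting atoms: silicon Si1, which carries three methyl groups, is bonded to the methylene carbon C3, C3 to the carbonyl carbon C2, and C2 to the carbonyl oxygen O9. In both reactions the bond Si1-O9 forms and the bond Si1-C3 breaks; C3-C2 rises to a double bond and C2-O9 drops to a single bond. The one group that is changed stands on C2, the atom between C3 and O9, and thus next to the two atoms that exchange a bond to Si1. C2 has the same three neighbours in reactant and product. In the isopropoxy member the group is joined to C2 through its own oxygen atom, and the reactant is an isopropyl ester. In the cyclopropyl member the group is joined to C2 through a carbon of its three-membered ring, and the reactant is a ketone. The product of the isopropoxy member is a silyl ketene acetal, and that of the cyclopropyl member a silyl enol ether; each has a terminal methylene C3 double-bonded to C2, with the trimethylsilyl group now on O9.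

Electronic energy and the level B3LYP-D3(BJ)/def2-SVP apply to every barrier here; the zero of both barriers is the reactant at its lowest located minimum; both media use one set of geometries, optimised in the gas phase; two barriers that lie 1.0 kcal/mol or less apart count as too close to call.

The isopropoxy member's barrier stands at 40.1 kcal/mol and the cyclopropyl member's at 34.1 kcal/mol in the gas phase, a gap of 6.0 kcal/mol with the cyclopropyl member as the lower.

In a conductor-like polarizable continuum model of acetonitrile one finds a barrier of 41.7 kcal/mol for the isopropoxy member and of 35.9 kcal/mol for the cyclopropyl member, a gap of 5.8 kcal/mol with the cyclopropyl member as the lower.

With the change of medium the isopropoxy member's barrier moves by +1.6 kcal/mol and the cyclopropyl member's by +1.8 kcal/mol; the cyclopropyl member's barrier less the isopropoxy member's makes a gap of -6.0 kcal/mol before the change and of -5.8 kcal/mol after, a move of 0.2 kcal/mol.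

Among 196 counted pairs that 185 reactions of the class form, the same change of medium moves a barrier by 0.8 kcal/mol in the median and a pair's gap by 0.5 kcal/mol, sizes without sign; eight of ten gaps move by 0.9 kcal/mol or less; among the 127 pairs with a called gap in the gas phase the order is the same in the conductor-like model of acetonitrile for 114, the other way round for none and too close to call for 13; this pair is one of those counted.

As for a further pair of this class, the estimate of the gap in the conductor-like model of acetonitrile is the gap in the gas phase, to within 0.9 kcal/mol in eight cases of ten; a single barrier moves further, though by less than twice as much: 0.8 kcal/mol in the median against 0.5 kcal/mol; what is counted is what the change of medium does to a pair's gap, not the error of the continuum model.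

Worked on this pair: a move of 0.2 kcal/mol, within the allowance of 0.9 kcal/mol; the order of the two holds, with the cyclopropyl member the lower in the gas phase as in the conductor-like model of acetonitrile.

How often such an estimate holds was counted on some computed cases of the class; for further cases it may hold less often.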